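`C[C:3](C)=[CH2:7].CN[CH2:5][NH2:6]`

Two methyl groups sit on C3 of isobutene, and the other alkene carbon, C7, is a methylene end; in the diamine, C5 lies between the nitrogen of a methylamino group and N6, an amino nitrogen, and bears two hydrogens, one of them H5, while H6 is one of the two hydrogens on N6: `C[C:3](C)=[CH2:7].CN[CH2:5][NH2:6]>>[H]/[N:6]=[CH:5]\NC.C[CH:3](C)[CH3:7]`. The steps of one class all share one pattern of changing bonds between the same elements; in this step two carbon-hydrogen bonds form, a carbon-hydrogen bond breaks, a hydrogen-nitrogen bond breaks, a carbon-nitrogen single bond becomes a double bond and a carbon-carbon double bond becomes a single bond; the members are steps that start from two molecules, taken from a public data set and computed anew. The sorting looks at the changing bonds and at which of them share an atom, at nothing beyond in the molecules; the members hold up to 10 non-hydrogen atoms. Two hydrogens pass from neighbouring atoms of the diamine to the two alkene carbons. H5 leaves C5 for C3: C5-H5 breaks and C3-H5 forms. H6 leaves N6 for C7: N6-H6 breaks and C7-H6 forms. In the same step, C3-C7 drops to a single bond and C5-N6 rises to a double bond. At the saddle point C3, H5, C5, N6, H6 and C7 form a ring of six atoms. New in the products are the isobutane skeleton, with C3 now a methine carbon bearing the former H5 and C7 now a methyl group, and an amidine, in which C5 bears one hydrogen and the methylamino group and N6 bears one hydrogen. Counted from the separated molecules: electronic energies, gas phase, geometries from B3LYP-D3(BJ)/def2-SVP throughout. At B3LYP/def2-SVP this step's barrier is 42.2 kcal/mol, at B3LYP-D3(BJ)/def2-SVP 36.5 kcal/mol: a move by -5.7 kcal/mol. The class's own record, 62 steps computed alike: a median move of -5.6 kcal/mol, eight of ten from -6.9 kcal/mol to -4.6 kcal/mol: this step lies inside that span. The rule to carry over to a next step of this class computed alike: barrier at B3LYP/def2-SVP plus the class's median gives the barrier at B3LYP-D3(BJ)/def2-SVP, within 1.3 kcal/mol for eight of ten or more of the steps counted. For this step the sum of 42.2 kcal/mol and the median is 36.6 kcal/mol; the barrier at B3LYP-D3(BJ)/def2-SVP is 36.5 kcal/mol, 0.1 kcal/mol away, within the allowance; without the median the distance is 5.7 kcal/mol. This step is itself among the 62 steps counted.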